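Start with what the drawing alone can guarantee: `CC(=O)[N-:3]/[N+:1](C)=[N:6]/C.COC(=O)O[CH:9]=[CH2:8]>>COC(=O)O[C@@H:9]1[N:6](C)[N:1](C)[N:3](C(C)=O)[CH2:8]1`. On the left, N3 carries the formal negative charge and an acetyl group, N1 carries the formal positive charge and a methyl group, and N6, doubly bonded to N1, carries a second methyl group. On the alkene, C9 bears the methoxycarbonyloxy group through oxygen, while C8 is a methylene end.

The step drawn here, read from left to right, is a 1,3-dipolar cycloaddition of an azimine to an alkene.

Which bonds have to change? N6-C9 and N3-C8 form, and these two new bonds close a ring of five atoms: C9, N6, N1, N3 and C8. N6-N1 drops to a single bond, and C9-C8 drops to a single bond. The saddle point of the step has the exo shape.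

Three things remain open. How high is the barrier? How much energy does the step release? And how far do these numbers differ from level to level?

A sceptic asks first where the structures come from. The saddle point and the minima on both sides were optimised at B3LYP-D3(BJ)/def2-SVP, and each other level here is a single-point energy on those structures. The level is B3LYP-D3(BJ)/def2-SVP in the gas phase and the energies are given in electronic energy, unless something else is named; a barrier is counted from the separated molecules.

How high, then, at the geometry's own level? The calculation gives a barrier of 4.0 kcal/mol in electronic energy above the separated molecules at B3LYP-D3(BJ)/def2-SVP in the gas phase. The product side comes out with a reaction energy of -54.1 kcal/mol in electronic energy between the separate, relaxed molecules of the two sides at B3LYP-D3(BJ)/def2-SVP in the gas phase.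

What part does the dispersion term play in that barrier? Taking the term away leaves a barrier of 15.6 kcal/mol in electronic energy above the separated molecules at B3LYP/def2-SVP//B3LYP-D3(BJ)/def2-SVP in the gas phase. Next to that barrier stands a reaction energy of -45.2 kcal/mol in electronic energy between the separate, relaxed molecules of the two sides at B3LYP/def2-SVP//B3LYP-D3(BJ)/def2-SVP in the gas phase. At B3LYP-D3(BJ)/def2-SVP, in electronic energy, the D3(BJ) dispersion term lowers the barrier, counted from the separated molecules, by 11.6 kcal/mol.

What has to be known next is the number from a second functional on the same basis set. That combination brings a barrier of 6.8 kcal/mol in electronic energy above the separated molecules at ωB97X-D/def2-SVP//B3LYP-D3(BJ)/def2-SVP in the gas phase. For the product side it brings a reaction energy of -63.2 kcal/mol in electronic energy between the separate, relaxed molecules of the two sides at ωB97X-D/def2-SVP//B3LYP-D3(BJ)/def2-SVP in the gas phase. By how much does this barrier stand apart from the geometry's own level? In electronic energy in the gas phase, the change from B3LYP-D3(BJ)/def2-SVP to ωB97X-D/def2-SVP//B3LYP-D3(BJ)/def2-SVP raises the barrier, counted from the separated molecules, by 2.8 kcal/mol.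

And the basis set? The same functional on another basis set yields a barrier of 10.9 kcal/mol in electronic energy above the separated molecules at ωB97X-D/6-311+G(d,p)//B3LYP-D3(BJ)/def2-SVP in the gas phase. The product side there has a reaction energy of -56.4 kcal/mol in electronic energy between the separate, relaxed molecules of the two sides at ωB97X-D/6-311+G(d,p)//B3LYP-D3(BJ)/def2-SVP in the gas phase. Again the check against the geometry's own level: in electronic energy in the gas phase, the change from B3LYP-D3(BJ)/def2-SVP to ωB97X-D/6-311+G(d,p)//B3LYP-D3(BJ)/def2-SVP raises the barrier, counted from the separated molecules, by 6.8 kcal/mol.

One functional remains, on a basis set of its own. It yields a barrier of 6.6 kcal/mol in electronic energy above the separated molecules at M06-2X/6-31G(d)//B3LYP-D3(BJ)/def2-SVP in the gas phase. Its product side comes to a reaction energy of -61.5 kcal/mol in electronic energy between the separate, relaxed molecules of the two sides at M06-2X/6-31G(d)//B3LYP-D3(BJ)/def2-SVP in the gas phase. What is the last shift to ask for? In electronic energy in the gas phase, the change from B3LYP-D3(BJ)/def2-SVP to M06-2X/6-31G(d)//B3LYP-D3(BJ)/def2-SVP raises the barrier, counted from the separated molecules, by 2.6 kcal/mol.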